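Seeing `O=CCC(=O)O` next to `C=C(O)OC=O`, the forecaster thought of a shift of the formyl group from carbon to oxygen. That much can be read off the drawings. In the labelled reaction `O=[CH:3][CH2:9][C:7](O)=[O:2]>>O=[CH:3][O:2][C:7](O)=[CH2:9]` the aldehyde carbon C3 is attached to the methylene carbon C9 on the left and to the acid's carbonyl oxygen O2 on the right. C9-C3 breaks and C3-O2 forms. In the drawn structures C9-C7 rises to a double bond, and C7-O2 drops to a single bond. The reacting atoms C3, C9, C7 and O2 make a ring of four atoms at the transition state.

Now the forecaster's reasoning, kept short for my own later reading. The forecaster reasoned that a four-centre shift of this kind should be costly. It reasoned that the migrating carbon would have to keep partial bonding to two termini at once, and that the electrons could not flow round the ring in an allowed cyclic way. The forecaster thought the formyl oxygen could take up some electron density during the migration. It thought the hydroxyl group on C7 would help with positive character building there, so the barrier was expected to come out somewhat below that of a pure hydrocarbon shift of the same type. The forecaster judged that the product would lie above the reactant in energy, and that this would push the transition state a little toward the product side. The forecaster pictured C3 sitting almost symmetrically between its two termini. On lengths, it reasoned that a partial carbon-oxygen bond should be shorter than a partial carbon-carbon bond at comparable bond order, so the forming bond was expected to be the shorter of the two. Its guess for the look of the transition state was central.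

On to the calculation, geometry before energy. The bond being given up starts as C9-C3 measuring 1.52 Å at the reactant end of the path. At the saddle point the optimised structure has C9-C3 measuring 2.13 Å at the transition state. The forecast of 2.05 Å for C9-C3 came out 0.08 Å too short, which counts as a hit. The new bond is the other side of the ring, and the same structure shows C3-O2 measuring 1.75 Å. For this contact, the forecast of 1.95 Å for C3-O2 came out 0.20 Å too long. For reference, the path ends with C3-O2 measuring 1.36 Å at the product end of the path.

Next question: how far have the bonds come at the saddle point? A note on definitions: bond orders are Wiberg bond orders in the IAO basis and charges are IAO charges, at B3LYP-D3(BJ)/def2-SVP. The saddle point has C3-O2 with a bond order of 0.48 at the transition state and C9-C3 with a bond order of 0.37. The other sides of the ring appear as C9-C7 with a bond order of 1.30 and C7-O2 with a bond order of 1.28. Expressed as progress, C3-O2 stands at 45% of its change in bond order, and C9-C3 stands at 63% of its change in bond order. On average the two forming and breaking bonds stand at 54% of their change in bond order. On the position along the path, the blind forecast that the transition state would be central holds: the transition state is central. Also worth noting for the path itself: along the path the bonds change in one stage.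

Charges on the migrating carbon and on the carbon it leaves, each as a pair. C3 carries a charge of 0.27 e on C3 at the reactant end of the path and then a charge of 0.35 e on C3 at the transition state. C9 carries a charge of -0.35 e on C9 at the reactant end of the path and then a charge of -0.47 e on C9 at the transition state.

Finally the energies. Convention for these notes: what follows is electronic energy at ωB97M-V/def2-TZVP on geometries from B3LYP-D3(BJ)/def2-SVP in the gas phase wherever nothing else is named, with each barrier counted from the minimum at the reactant end of the path. The two ends of the path are separated by a reaction energy in electronic energy between the minima at the two ends of the path at ωB97M-V/def2-TZVP//B3LYP-D3(BJ)/def2-SVP in the gas phase that comes to 20.8 kcal/mol. For the climb to the four-atom ring I have three levels on the same geometries. One check gives a barrier of 56.0 kcal/mol in electronic energy above the minimum at the reactant end of the path at B3LYP-D3(BJ)/def2-SVP in the gas phase. A second check gives a barrier of 57.4 kcal/mol in electronic energy above the minimum at the reactant end of the path at M06-2X/def2-TZVP//B3LYP-D3(BJ)/def2-SVP in the gas phase. The reference value is a barrier of 57.3 kcal/mol in electronic energy above the minimum at the reactant end of the path at ωB97M-V/def2-TZVP//B3LYP-D3(BJ)/def2-SVP in the gas phase. The blind forecast of 55.0 kcal/mol for the barrier in electronic energy above the minimum at the reactant end of the path at ωB97M-V/def2-TZVP//B3LYP-D3(BJ)/def2-SVP in the gas phase came out 2.3 kcal/mol too low.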